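`CS[CH:9]=[C:5]=O.FC(F)(F)c1cccc([CH:2]=[O:7])c1>>CS[C@H:9]1[C:5](=O)[O:7][C@@H:2]1c1cccc(C(F)(F)F)c1`

`O=[C:5]=[CH:9]F.FC(F)(F)c1cccc([CH:2]=[O:7])c1>>O=[C:5]1[C@@H:9](F)[C@H:2](c2cccc(C(F)(F)F)c2)[O:7]1`

As drawn, from left to right, either reaction is a [2+2] cycloaddition of a ketene with a carbonyl compound to a beta-lactone.

The single change between the two structures is the group on C9 of the ketene: in the methylthio member a sulfur atom bound to C9 carries a methyl group, and in the fluoro member a fluorine atom is bound to C9. Everything else in the two drawings is the same, except that the products are drawn with opposite handedness at C9 and C2; the hand is arbitrary, as each reaction gives both enantiomers. In each ketene, C9 also bears one hydrogen and is double-bonded to C5, which is in turn double-bonded to an oxygen atom. The partner of both ketenes is one aromatic aldehyde: a benzene ring that carries the aldehyde carbon C2, double-bonded to O7 and bearing one hydrogen, and, meta to it, a trifluoromethyl group. Two bonds form in each member: C9-C2 joins the ketene's substituted carbon to the aldehyde carbon, and C5-O7 joins the ketene's carbonyl carbon to the aldehyde oxygen. No bond is drawn as breaking; C9-C5 drops to a single bond, and C2-O7 drops to a single bond. The varied group therefore sits directly on a reacting atom, C9, which receives the new bond to C2. Each product is a four-membered lactone ring. Its ring path runs from C9 to C5, on to O7, on to C2 and back to C9. C5 keeps its oxygen as the ring carbonyl, C2 bears the aromatic ring, and C9 bears the methylthio group in the one product and fluorine in the other.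

The level and the medium stay the same throughout: B3LYP-D3(BJ)/def2-SVP, in the gas phase; both kinds of energy are computed on one set of geometries, optimised at B3LYP-D3(BJ)/def2-SVP, with the harmonic frequencies from there; gaps of 1.0 kcal/mol or less are left uncalled; for either member a barrier is the height above the separated molecules; to get the zero-point-corrected energy, the harmonic vibrations' zero-point energy is added to the electronic energy. The barriers in electronic energy are 12.4 kcal/mol for the methylthio member and 5.7 kcal/mol for the fluoro member; the fluoro member's is the lower by 6.7 kcal/mol. In the zero-point-corrected energy the barrier is 13.7 kcal/mol for the methylthio member and 7.2 kcal/mol for the fluoro member: the two lie 6.5 kcal/mol apart, and the fluoro member has the lower barrier. The methylthio member's barrier moves by +1.3 kcal/mol from electronic energy to the zero-point-corrected energy, the fluoro member's by +1.5 kcal/mol; the gap between the two, counted as the fluoro member's barrier less the methylthio member's, changes from -6.7 kcal/mol to -6.5 kcal/mol, by 0.2 kcal/mol. Over 461 counted pairs, made of 357 reactions of this class, barriers move by 1.6 kcal/mol in the median, gaps by 0.1 kcal/mol, each taken without its sign; in eight of ten pairs the gap moves by 0.3 kcal/mol at most; of the 338 pairs whose gap is called in electronic energy, the order in the zero-point-corrected energy is the same in 333, the reverse in none and too close to call in 5; this pair is among those counted. Should a further pair of this class come up, the gap in electronic energy carries over to the zero-point-corrected energy as it is, within 0.3 kcal/mol in eight cases of ten; a single barrier is another matter: its median move, 1.6 kcal/mol, is at least twice the gap's, 0.1 kcal/mol; these numbers are on the change of the kind of energy alone, not on how true the harmonic treatment is. With 0.2 kcal/mol, the move of this pair's gap lies within the allowance of 0.3 kcal/mol; the fluoro member has the lower barrier in electronic energy and in the zero-point-corrected energy alike: the order holds.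

How often such an estimate holds was counted on some computed cases of the class; for further cases it may hold less often.

Outside that comparison, on the same geometries, the more reliable ωB97M-V/def2-TZVP gives electronic barriers of 20.5 kcal/mol for the methylthio member and 11.1 kcal/mol for the fluoro member.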